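`O=[N+]([O-])c1ccc([S-:2])cc1.Fc1ccc([CH2:9][Br:5])cc1`

Start with what you can read off the drawing, because everything else hangs on it. S2 carries a formal negative charge and sits directly on a benzene ring, and that ring has a nitro group para to S2. C9 is a methylene carbon: it bears Br5 and is joined to a second benzene ring, which has a fluorine para to C9. Here is the step written out, with labels on the reacting atoms: `O=[N+]([O-])c1ccc([S-:2])cc1.Fc1ccc([CH2:9][Br:5])cc1>>O=[N+]([O-])c1ccc([S:2][CH2:9]c2ccc(F)cc2)cc1.[Br-:5]`.

What has to change? Compare the two sides with me. On the left, S2 holds a single bond, the one to its ring. On the right, S2 also holds C9. So S2-C9 forms and C9-Br5 breaks, and those are the only two bonds on your list. Where does the negative charge sit on each side? On the left you find it on S2, and on the right on Br5, which ends up as the bromide anion. Both rings, the nitro group and the fluorine stay as drawn. The step drawn here, read from left to right, is a bimolecular nucleophilic substitution of an alkyl halide by an anion.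

You need two conventions for the walk along the path. One concerns the energies: unless something else is named, an energy here is an electronic energy at B3LYP-D3(BJ)/ma-def2-SVP (with p functions on hydrogen) in a conductor-like polarizable continuum model of acetonitrile and a barrier is counted from the complex of the two partners; the geometries were optimised in that medium too. The other concerns the bonds: by bond order is meant the Wiberg bond order in the IAO basis.

Now to the path itself. The path has a single stage. Where does the transition state lie? The transition state lies at 36% of the stretch of the path in which the bonds change. Is that early or late? Early or late is judged here by the bond orders: on average the two forming and breaking bonds have come 37% of their way at the transition state (early under 40%, late over 60%), which makes it early; the place on the way, in per cent of the stretch, is a second measure.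

Now put your eye on S2, C9 and Br5 at that same place. At 36% of the stretch of the path in which the bonds change, the electronic energy at B3LYP-D3(BJ)/ma-def2-SVP (with p functions on hydrogen) in a conductor-like polarizable continuum model of acetonitrile is 12.5 kcal/mol above the complex of the two partners, with S2-C9 at 2.74 Å (bond order 0.26), C9-Br5 at 2.46 Å (0.48). How high is the barrier, then? The calculation gives a barrier of 12.5 kcal/mol above the complex of the two partners, in electronic energy at B3LYP-D3(BJ)/ma-def2-SVP (with p functions on hydrogen) in a conductor-like polarizable continuum model of acetonitrile. With the second functional and basis set on those same geometries, you get a barrier of 16.9 kcal/mol above the complex of the two partners, in electronic energy at ωB97M-V/def2-TZVP//B3LYP-D3(BJ)/ma-def2-SVP (with p functions on hydrogen) in a conductor-like polarizable continuum model of acetonitrile.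

Stay with S2-C9 and C9-Br5 for one more point on the descent. At 77% of the stretch of the path in which the bonds change, the electronic energy at B3LYP-D3(BJ)/ma-def2-SVP (with p functions on hydrogen) in a conductor-like polarizable continuum model of acetonitrile is 2.8 kcal/mol above the complex of the two partners, with S2-C9 at 2.26 Å (bond order 0.74), C9-Br5 at 2.91 Å (0.09). The point at 77% of that stretch is not the path's end: its energy stands 20.3 kcal/mol above the minimum at the product end of the path. For the step as a whole, you have a reaction energy of -17.5 kcal/mol between the minima at the two ends of the path, in electronic energy at B3LYP-D3(BJ)/ma-def2-SVP (with p functions on hydrogen) in a conductor-like polarizable continuum model of acetonitrile.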